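Let us put on the board what the forecaster had: the two drawn structures, the list of bonds that change, the level and the medium. It had no geometry and no energy. To fix the names, partner A is `C/C(N)=C/[C-:7]=[NH2+:9]`, which bears H9, C7 and N9, and partner B is `[CH2:3]=[O:6]`, which bears C3 and O6. The whole step, with labels, is `[O:6]=[CH2:3].C/C(N)=C/[C-:7]=[NH2+:9]>>[H]/[N:9]=[C:7](\C=C(\C)N)[CH2:3][OH:6]`.

From the drawing alone we can read the bookkeeping. C7 carries a formal negative charge and its neighbour N9 a formal positive one. C3-C7 forms. O6-H9 forms. N9-H9 breaks. The carbonyl bond C3-O6 drops to a single bond in the drawn product. The reacting atoms H9, N9, C7, C3 and O6 close a ring of five at the transition state.

Now the reasoning of the forecaster. The forecaster pictured the carbon of partner A attacking the carbonyl carbon, and it thought that the proton on nitrogen would be handed to oxygen as negative charge builds there. The forecaster judged the ring of five to be cramped for a proton transfer, so it expected the proton to come after the carbon-carbon bond. On the energy, the forecaster reasoned that opposite charges in one partner and an unhindered carbonyl in the other should give a strong electrostatic drive. It expected the cost to come from disturbing the conjugation at the attacking carbon and from bending the proton into the ring. The forecaster concluded that the climb would be an easy one. For the geometry, the forecaster thought that the bond from nitrogen to hydrogen would be stretched only slightly and that the contact from oxygen to hydrogen would still be long. With the carbon-carbon bond partway formed and the proton transfer starting, the forecaster expected a central transition state.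

We turn to the calculation and begin with the geometry of the saddle point. It is a proper saddle point with a single imaginary frequency of 412i cm-1, and C3-C7 makes up 99% of the stretching of the three forming and breaking bonds in the imaginary mode. The carbon-carbon contact comes out as a C3-C7 distance of 2.53 Å at the transition state, against a C3-C7 distance of 1.52 Å at the product end of the path. For the proton and its new partner the calculation gives an O6-H9 distance of 1.74 Å at the transition state. On this distance, the forecast of 1.45 Å for O6-H9 came out 0.29 Å too short. For the proton and its old partner the calculation gives an N9-H9 distance of 1.05 Å, beside an N9-H9 distance of 1.03 Å at the reactant end of the path. On this distance, the blind forecast of 1.15 Å for N9-H9 at the transition state came out 0.10 Å too long, which counts as a hit.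

Next we ask how far each bond has come, and for that we need a convention: by bond order is meant the Wiberg bond order in the IAO basis, by charge the IAO charge, at B3LYP-D3(BJ)/def2-SVP. In these terms C3-C7 stands at 26% of its change in bond order at the transition state, and O6-H9 stands at 10% of its change in bond order. For the bond that breaks, N9-H9 stands at 11% of its change in bond order. Over all of them, the three forming and breaking bonds have made 15% of their change in bond order on average. On the place of the saddle point along the path, the blind forecast that the transition state would be central does not hold: the saddle point is early. As for the sequence, along the path C3-C7 changes before O6-H9, and along the path O6-H9 and N9-H9 change together. For the shape of the whole path, the path runs in two stages through a single transition state, with no minimum between them.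

What remains is the height. One more convention for the board: what follows is electronic energy at ωB97M-V/def2-TZVP on geometries from B3LYP-D3(BJ)/def2-SVP in the gas phase wherever nothing else is named, with each barrier counted from the separated molecules. We first split the climb between the two partners at the level of the geometry. In the calculation the 34.6 kcal/mol of electronic energy to distort partner A, the 1.3 kcal/mol of electronic energy to distort partner B and the electronic interaction energy of -16.7 kcal/mol between them add up to the barrier of 19.2 kcal/mol in electronic energy above the separated molecules at B3LYP-D3(BJ)/def2-SVP in the gas phase. Between the partners, partner A has given up 0.19 e of charge at the transition state. At the level of the final energies the calculation gives a 27.3 kcal/mol barrier in electronic energy above the separated molecules at ωB97M-V/def2-TZVP//B3LYP-D3(BJ)/def2-SVP in the gas phase. On the height, the blind forecast of 8.0 kcal/mol for the barrier in electronic energy above the separated molecules at ωB97M-V/def2-TZVP//B3LYP-D3(BJ)/def2-SVP in the gas phase came out 19.3 kcal/mol too low.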